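In `O=[C:2]1[CH2:8][C:4](C(F)(F)F)=[CH:7][C@@H:3](c2ccccc2)[O:1]1>>O=[C:2]=[O:1].FC(F)(F)[C:4](=[CH2:8])/[CH:7]=[CH:3]\c1ccccc1`, two bonds have to break, C8-C2 and C3-O1, and none has to form. Both lie in the six-membered ring of the lactone `O=[C:2]1[CH2:8][C:4](C(F)(F)F)=[CH:7][C@@H:3](c2ccccc2)[O:1]1`, whose atoms run O1, C2, C8, C4, C7, C3 and back to O1. C2 is the carbonyl carbon: it is bonded to O1 and C8 and carries the exocyclic oxygen. C8 is a methylene group between C2 and C4. C4 bears the trifluoromethyl group and is double-bonded to C7, which carries one hydrogen. C3 bears the phenyl group and one hydrogen, and it is the stereocentre of the ring.

O1 and C2 are bonded to each other, and each of them stands at one end of a bond that breaks. Cutting both takes O1 and C2 out of the ring as one unit, and with the exocyclic oxygen that unit is carbon dioxide, `O=[C:2]=[O:1]`. The four remaining ring atoms, C8, C4, C7 and C3, stay joined as an open carbon chain, the diene `[CH2:8]=[C:4](/[CH:7]=[CH:3]\c1ccccc1)C(F)(F)F`. Each break leaves the atoms at its two ends short of a bond, and the drawn products show how that is settled. O1-C2 rises to a double bond. At the other side of the ring, C8-C4 and C7-C3 each rise to a double bond, and C4-C7 drops to a single bond. The double bond of the ring thus gives way to two double bonds at the ends of the chain, with C8 as a methylene end. C3 is no longer a stereocentre in the diene, and as drawn the phenyl group and C4 stand cis across C7-C3.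

How high is the barrier to this change, and how far does it differ from one setting to another?

Each number in a solvent rests on single points at the gas-phase geometries, in electronic energy at B3LYP-D3(BJ)/def2-SVP, and is set against the gas phase; the barrier is counted from the minimum at the reactant end of the path; up to 0.5 kcal/mol counts as about the same. The calculation finds for this step a barrier of 39.9 kcal/mol in the gas phase. The atoms at the ends of the two breaking bonds are C8, C2, C3 and O1. With the conductor-like model, acetonitrile lowers the barrier by 1.6 kcal/mol; toluene lowers it by 0.7 kcal/mol. With SMD, acetonitrile lowers the barrier by 0.8 kcal/mol; toluene lowers it by 0.3 kcal/mol: the second counts as about the same as in the gas phase. Between the conductor-like model and SMD the barrier differs most for acetonitrile: by 0.8 kcal/mol, SMD's being the higher. The charges are IAO charges. The labelled atoms are the ring atoms of the lactone as drawn, O1, C2, C3, C4, C7 and C8: C8-C2 and C3-O1 break there, C8-C4, C7-C3 and O1-C2 rise to double bonds, and C4-C7 drops to a single bond. At the transition state the labelled atoms bear 0.11 e more charge, signs aside, than at the reactant end of the path. In every 100 steps computed alike whose labelled atoms bear over 0.10 e more charge, signs aside, at the transition state, acetonitrile in the conductor-like model lowers the barrier in 62, raises it in 17 and leaves it about the same in 21: this step belongs to the 62 with the lower barrier; in SMD acetonitrile lowers this step's barrier. B3LYP-D3(BJ)/def2-SVP puts this step's gas-phase barrier too low: on the same geometries ωB97M-V/def2-TZVP gives 48.1 kcal/mol.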